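`C/[N+:7]([CH2-:5])=[CH:8]\[C:9](C)=O.N#CC[CH:1]=[CH2:4]`

The dipole common to all five members is `C/[N+:7]([CH2-:5])=[CH:8]\[C:9](C)=O`. Its C5 is an unsubstituted methylene end with the formal negative charge, N7 carries a methyl group and the formal positive charge, and C8, joined to N7 by a double bond, bears an acetyl group through C9. The alkene partner has an unsubstituted methylene end at C4, and C1 bears the one group that varies, here cyanomethyl in `N#CC[CH:1]=[CH2:4]`. The reaction as drawn for this member is `C/[N+:7]([CH2-:5])=[CH:8]\[C:9](C)=O.N#CC[CH:1]=[CH2:4]>>C[N:7]1[CH2:5][C@H:1](CC#N)[CH2:4][C@@H:8]1[C:9](C)=O`. Two bonds form, C8-C4 and C5-C1, and C4-C1 and N7-C8 each drop to a single bond. The product `CC(=O)[C@H]1C[C@@H](CC#N)CN1C` holds a ring of five atoms, one of them nitrogen.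

The group on C1 is attached through carbon in three members: methyl in `[CH2:4]=[CH:1]C`, trifluoromethyl in `[CH2:4]=[CH:1]C(F)(F)F`, whose carbon bears three fluorines, and cyanomethyl, where a methylene carbon stands between C1 and the cyano group. In the other two a heteroatom sits directly on C1: the nitrogen of the nitro group in `[CH2:4]=[CH:1][N+](=O)[O-]` and the selenium of the methylseleno group in `[CH2:4]=[CH:1][Se]C`. The dipole and C4 stay the same throughout. Every difference sits on C1, the alkene carbon that bonds to C5.

The forecaster reasoned that the dipole would be the electron-rich partner. It reasoned that the empty orbital of the alkene would govern the barrier. The barrier should then depend on how strongly the group on C1 would pull that orbital down and on how well it would carry negative charge at C1. The forecaster expected that the nitro group would give the lowest barrier because it would withdraw by conjugation with the double bond and by induction. The trifluoromethyl group should come next because it would withdraw strongly by induction alone. The cyanomethyl group should come after it with a weaker pull because its cyano group would lie one carbon further away. The forecaster judged that methylseleno would act as a weak pi donor but that polarizable selenium would partly offset this. The methylseleno barrier should then stay under the methyl one. The forecaster expected that the methyl group would raise the empty orbital and would give the highest barrier.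

The setting, unless another is named: electronic energy, ωB97M-V/def2-TZVP//B3LYP-D3(BJ)/def2-SVP, the gas phase, with a barrier measured from the separated molecules. The barriers themselves come next. The blind forecast that the barriers would rise in the order the nitro member, the trifluoromethyl member, the cyanomethyl member, the methylseleno member and the methyl member holds as far as the calculation tells them apart: in rising order of the barrier in electronic energy above the separated molecules at ωB97M-V/def2-TZVP//B3LYP-D3(BJ)/def2-SVP in the gas phase: the nitro member, -5.1 kcal/mol; the trifluoromethyl member, -0.6 kcal/mol; the cyanomethyl member, 2.6 kcal/mol, and the methylseleno member, 2.9 kcal/mol, about the same; the methyl member, 5.8 kcal/mol. These values span a range of 10.9 kcal/mol between the lowest and the highest value of the barrier in electronic energy above the separated molecules at ωB97M-V/def2-TZVP//B3LYP-D3(BJ)/def2-SVP in the gas phase in the series.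

The next quantity to set beside them is the energy of the whole reaction. The nitro group on C1 comes with a reaction energy for the nitro member of -64.8 kcal/mol in electronic energy between the separate, relaxed molecules of the two sides at ωB97M-V/def2-TZVP//B3LYP-D3(BJ)/def2-SVP in the gas phase. Trifluoromethyl on C1 brings a reaction energy for the trifluoromethyl member of -62.4 kcal/mol in electronic energy between the separate, relaxed molecules of the two sides at ωB97M-V/def2-TZVP//B3LYP-D3(BJ)/def2-SVP in the gas phase. With cyanomethyl on C1 the ring closure has a reaction energy for the cyanomethyl member of -61.8 kcal/mol in electronic energy between the separate, relaxed molecules of the two sides at ωB97M-V/def2-TZVP//B3LYP-D3(BJ)/def2-SVP in the gas phase. The methyl group gives a reaction energy for the methyl member of -60.8 kcal/mol in electronic energy between the separate, relaxed molecules of the two sides at ωB97M-V/def2-TZVP//B3LYP-D3(BJ)/def2-SVP in the gas phase. Selenium on C1 leaves a reaction energy for the methylseleno member of -59.0 kcal/mol in electronic energy between the separate, relaxed molecules of the two sides at ωB97M-V/def2-TZVP//B3LYP-D3(BJ)/def2-SVP in the gas phase. Does the reaction energy go along with the barrier here?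

Among the five members, in six of the seven pairs that differ in both, the lower barrier in electronic energy above the separated molecules at ωB97M-V/def2-TZVP//B3LYP-D3(BJ)/def2-SVP in the gas phase goes with the lower reaction energy between the separate, relaxed molecules of the two sides, in the other one with the higher; in two further pairs the barrier differs though the reaction energy does not.

Now the distances at the transition state, beginning with the forming bond C5-C1. In rising order of the length of C5-C1 at the transition state: the methyl member, 2.25 Å, and the cyanomethyl member, 2.28 Å, about the same; the methylseleno member, 2.33 Å; the trifluoromethyl member, 2.38 Å; the nitro member, 2.50 Å. Does this distance go along with the barrier?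

Among the five members, in every pair that differs in both, the lower barrier in electronic energy above the separated molecules at ωB97M-V/def2-TZVP//B3LYP-D3(BJ)/def2-SVP in the gas phase goes with the longer C5-C1 distance at the transition state; in one further pair the barrier differs though that distance does not.

The other new bond is C8-C4. For this bond the optimised structures show C8-C4 at 2.27 Å at the transition state of the nitro member, C8-C4 at 2.38 Å at the transition state of the methylseleno member and C8-C4 at 2.39 Å at the transition state of the trifluoromethyl member. The two remaining members stand at C8-C4 at 2.42 Å at the transition state of the cyanomethyl member and C8-C4 at 2.46 Å at the transition state of the methyl member. Does the C8-C4 distance go along with the barrier?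

Among the five members, in every pair that differs in both, the lower barrier in electronic energy above the separated molecules at ωB97M-V/def2-TZVP//B3LYP-D3(BJ)/def2-SVP in the gas phase goes with the shorter C8-C4 distance at the transition state; in two further pairs the barrier differs though that distance does not.

Next come bond orders: the bond orders are of Wiberg's kind, in the IAO basis, at B3LYP-D3(BJ)/def2-SVP. The transition state is early in all five members. On average the two forming bonds stand at 22% of their change in bond order at the transition state of the nitro member. Bond by bond, C8-C4 has covered 27% of the way to its product bond order, and C5-C1 has covered 16% of the way to its product bond order. Two other members read differently: C5-C1 and C8-C4 are about equally far along at the transition state of the trifluoromethyl member, and C5-C1 and C8-C4 are about equally far along at the transition state of the methylseleno member. Another measure of how evenly the two bonds change is the synchronicity, with a synchronicity of 0.75 at the transition state of the nitro member, a synchronicity of 0.85 at the transition state of the methyl member and a synchronicity of 0.89 at the transition state of the cyanomethyl member. The two remaining members have a synchronicity of 0.94 at the transition state of the methylseleno member and a synchronicity of 0.99 at the transition state of the trifluoromethyl member.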